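Start with what you can read off the drawing: `C=CC[N+:3](=[CH2:7])[O-:1].O=C/[CH:5]=[CH:6]/C(F)(F)F>>C=CC[N:3]1[CH2:7][C@@H:5](C=O)[C@H:6](C(F)(F)F)[O:1]1`. On the alkene, C5 carries the formyl group and C6 carries the trifluoromethyl group. In the dipole, C7 is a methylene end, O1 bears the negative charge, and N3 between them bears the positive charge and the allyl group. Two bonds form, C7-C5 and O1-C6, so a five-membered ring closes.

Now make the one change: replace the allyl group with a cyclopropyl ring, and you have `C1CC1[N+:3](=[CH2:7])[O-:1]`. Where does this change sit? It sits on N3, which forms neither new bond but stands next to both C7 and O1. The allyl group joins N3 through a methylene carbon, while the cyclopropyl group joins it through a ring carbon bearing two further ring carbons.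

What would you forecast from the drawing alone? The forecaster reasoned that the two groups would differ only slightly in their electronic effect. It thought the cyclopropyl ring would give the addition a slight help at most. The forecaster expected the branched carbon on N3 to get in the way of the approaching formyl group, and it expected the flexible allyl chain to swing its vinyl end clear. The forecaster concluded that this second effect would outweigh the first, and that the allyl member would have the lower barrier.

Here the level is ωB97M-V/def2-TZVP//B3LYP-D3(BJ)/def2-SVP in the gas phase, energies are told in electronic energy and a barrier is measured from the separated molecules, save where something else is named. The blind forecast that the allyl member would have the lower barrier holds: the barrier in electronic energy above the separated molecules at ωB97M-V/def2-TZVP//B3LYP-D3(BJ)/def2-SVP in the gas phase for the cyclopropyl member, 4.3 kcal/mol, is higher than that for the allyl member, 0.8 kcal/mol. On the size of the gap, the blind forecast of 1.2 kcal/mol for the gap by which the allyl member would lie below the other, both barriers taken in electronic energy above the separated molecules at ωB97M-V/def2-TZVP//B3LYP-D3(BJ)/def2-SVP in the gas phase, came out 2.3 kcal/mol too small. From one member to the other, the barrier in electronic energy above the separated molecules at ωB97M-V/def2-TZVP//B3LYP-D3(BJ)/def2-SVP in the gas phase of the allyl member lies 3.5 kcal/mol below that of the cyclopropyl member.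

What do you find at each saddle point? The allyl transition state is endo and the cyclopropyl transition state is endo, and in each the formyl group is s-cis to the reacting C5-C6 double bond. The bond orders are of Wiberg's kind, in the IAO basis and the charges are IAO charges, at B3LYP-D3(BJ)/def2-SVP. How far have the forming bonds come, and what charges sit on C7, O1, C5 and C6? The two members are about the same in the mean share of their change in bond order that the two forming bonds have made, the charge on C7, the charge on O1, the charge on C5 and the charge on C6, all at the transition state. Where on the path do these structures stand? The transition state is central in both members. How evenly do C7-C5 and O1-C6 change? The synchronicity at the transition state of the cyclopropyl member, 0.89, is larger than that at the transition state of the allyl member, 0.82.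

And where does the step end? The reaction energy in electronic energy between the separate, relaxed molecules of the two sides at ωB97M-V/def2-TZVP//B3LYP-D3(BJ)/def2-SVP in the gas phase for the cyclopropyl member, -34.7 kcal/mol, is higher than that for the allyl member, -36.1 kcal/mol. Finally, what do you see at the geometry's own level? The barrier in electronic energy above the separated molecules at B3LYP-D3(BJ)/def2-SVP in the gas phase for the cyclopropyl member, -0.8 kcal/mol, is higher than that for the allyl member, -5.0 kcal/mol.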